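Start with the left side of `O=[c:3]1[o:5][n:8][c:9](-[c:4]2ccc(-c3ccc(Cl)cc3)o2)[o:1]1>>O=[C:3]=[O:5].Clc1ccc(-c2cc[c:4]([N:8]=[C:9]=[O:1])o2)cc1`. The five-membered ring runs C3, O5, N8, C9, O1. C3 sits between the two ring oxygens, O5 and O1, and carries a doubly bonded oxygen outside the ring. N8 is bonded to O5 and to C9. Through C4, C9 holds a furan ring, and that furan also bears a chlorophenyl group. The step drawn here, read from left to right, is a loss of carbon dioxide from a dioxazolone to an isocyanate (the Lossen type).

Reading across the arrow, three bonds must break: N8-O5, C3-O1 and C4-C9. One bond forms, C4-N8, so the furan carbon ends up on nitrogen. C9-O1 rises to a double bond in the isocyanate, and O5-C3 rises to a double bond in the carbon dioxide.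

The saddle point and the minima on both sides were optimised at B3LYP-D3(BJ)/def2-SVP, and every other level here is a single point on those structures. How high is the barrier for this change at that level? What number does each other level give for the same saddle point, and how far does each lie from the geometry's own level? And what does the reaction energy come to?

The setting, unless another is named: electronic energy, B3LYP-D3(BJ)/def2-SVP, the gas phase, with a barrier measured from the reactant at its lowest located minimum. The calculation finds a barrier of 39.6 kcal/mol at B3LYP-D3(BJ)/def2-SVP in the gas phase, in electronic energy, above the reactant at its lowest located minimum. Recalculating the energies at the next level yields a barrier of 39.8 kcal/mol at B3LYP/def2-SVP//B3LYP-D3(BJ)/def2-SVP in the gas phase, in electronic energy, above the reactant at its lowest located minimum. A second functional on the same basis set brings a barrier of 47.5 kcal/mol at ωB97X-D/def2-SVP//B3LYP-D3(BJ)/def2-SVP in the gas phase, in electronic energy, above the reactant at its lowest located minimum. With a third functional, the calculation reports a barrier of 50.5 kcal/mol at M06-2X/6-31G(d)//B3LYP-D3(BJ)/def2-SVP in the gas phase, in electronic energy, above the reactant at its lowest located minimum. Another basis set with that functional brings a barrier of 45.6 kcal/mol at M06-2X/6-311+G(d,p)//B3LYP-D3(BJ)/def2-SVP in the gas phase, in electronic energy, above the reactant at its lowest located minimum. One further basis set supplies a barrier of 48.1 kcal/mol at M06-2X/def2-TZVP//B3LYP-D3(BJ)/def2-SVP in the gas phase, in electronic energy, above the reactant at its lowest located minimum.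

Now the energy of the whole step. The geometry's own level gives a reaction energy of -42.8 kcal/mol at B3LYP-D3(BJ)/def2-SVP in the gas phase, in electronic energy, between the separate, relaxed molecules of the two sides. The same sequence continues with a reaction energy of -46.1 kcal/mol at B3LYP/def2-SVP//B3LYP-D3(BJ)/def2-SVP in the gas phase, in electronic energy, between the separate, relaxed molecules of the two sides. Next stands a reaction energy of -42.0 kcal/mol at ωB97X-D/def2-SVP//B3LYP-D3(BJ)/def2-SVP in the gas phase, in electronic energy, between the separate, relaxed molecules of the two sides. The third functional brings a reaction energy of -34.5 kcal/mol at M06-2X/6-31G(d)//B3LYP-D3(BJ)/def2-SVP in the gas phase, in electronic energy, between the separate, relaxed molecules of the two sides. After it comes a reaction energy of -43.6 kcal/mol at M06-2X/6-311+G(d,p)//B3LYP-D3(BJ)/def2-SVP in the gas phase, in electronic energy, between the separate, relaxed molecules of the two sides. The sequence closes with a reaction energy of -41.4 kcal/mol at M06-2X/def2-TZVP//B3LYP-D3(BJ)/def2-SVP in the gas phase, in electronic energy, between the separate, relaxed molecules of the two sides.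

Now each barrier against the geometry's own level. Taking the levels in the same sequence, in electronic energy in the gas phase, the change from B3LYP-D3(BJ)/def2-SVP to B3LYP/def2-SVP//B3LYP-D3(BJ)/def2-SVP moves the barrier, counted from the reactant at its lowest located minimum, by 0.2 kcal/mol: the two values count as about the same. Next, in electronic energy in the gas phase, the change from B3LYP-D3(BJ)/def2-SVP to ωB97X-D/def2-SVP//B3LYP-D3(BJ)/def2-SVP raises the barrier, counted from the reactant at its lowest located minimum, by 7.9 kcal/mol. For the third functional, in electronic energy in the gas phase, the change from B3LYP-D3(BJ)/def2-SVP to M06-2X/6-31G(d)//B3LYP-D3(BJ)/def2-SVP raises the barrier, counted from the reactant at its lowest located minimum, by 10.9 kcal/mol. With its second basis set, in electronic energy in the gas phase, the change from B3LYP-D3(BJ)/def2-SVP to M06-2X/6-311+G(d,p)//B3LYP-D3(BJ)/def2-SVP raises the barrier, counted from the reactant at its lowest located minimum, by 6.0 kcal/mol. And with its third, in electronic energy in the gas phase, the change from B3LYP-D3(BJ)/def2-SVP to M06-2X/def2-TZVP//B3LYP-D3(BJ)/def2-SVP raises the barrier, counted from the reactant at its lowest located minimum, by 8.5 kcal/mol.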